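`CC[C@@:5]1(c2ccc(C(C)=O)cc2)[CH2:3][C:2](=O)[O:8]1`

Ethyl and para-acetylphenyl both sit on C5, and its ring neighbour C3 is a plain methylene: `CC[C@@:5]1(c2ccc(C(C)=O)cc2)[CH2:3][C:2](=O)[O:8]1>>CC[C:5](c1ccc(C(C)=O)cc1)=[CH2:3].O=[C:2]=[O:8]`. As drawn, from left to right, this step is a loss of carbon dioxide from a beta-lactone ([2+2] cycloreversion to an alkene).

Reactant first. It holds a four-membered ring. Going round it: C5, C3, C2, O8, and back to C5. C2 is the carbonyl carbon of the ring ester, and its exocyclic oxygen carries no label; O8 is the ring oxygen, bonded to C2 on one side and to C5 on the other. C5 is a quaternary carbon and the one stereocentre of the molecule: its four substituents are the ethyl group, the aryl group, C3 and O8. The aryl ring is attached directly to C5, and the acetyl group stands para to that attachment, its ketone carbonyl outside the set of reacting atoms. C3 bears two hydrogens and links C5 to C2. So all four ring atoms are reacting atoms, while the ethyl group, the aryl ring and the acetyl group keep all their bonds.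

Two bonds break: C3-C2 and C5-O8. These are opposite edges of the ring, and cutting both leaves two separate molecules. C3-C5 rises to a double bond in `[CH2:3]=[C:5](CC)c1ccc(C(C)=O)cc1`, with C5 bearing the ethyl and aryl groups and C3 now a terminal methylene; the stereocentre at C5 is gone. O8-C2 rises to a double bond in `O=[C:2]=[O:8]`, where C2 bears its two oxygens and no carbon.

Counted from the reactant at its lowest located minimum: electronic energies, gas phase, geometries from B3LYP-D3(BJ)/def2-SVP throughout. This step's barrier is 33.7 kcal/mol at B3LYP/def2-SVP and 32.9 kcal/mol at B3LYP-D3(BJ)/def2-SVP: it moves by -0.8 kcal/mol. The 167 steps of its class computed alike show -0.8 kcal/mol in the median for that change, eight of ten between -1.3 kcal/mol and -0.5 kcal/mol: this step lies inside that span. For a next step of this class computed alike: add the class's median to the barrier at B3LYP/def2-SVP and allow for 0.5 kcal/mol: in eight of ten or more of these steps the sum lay that near the barrier at B3LYP-D3(BJ)/def2-SVP. On this step itself 33.7 kcal/mol with the median added gives 32.9 kcal/mol, 0.0 kcal/mol from the 32.9 kcal/mol at B3LYP-D3(BJ)/def2-SVP: within that allowance; with nothing added the two barriers lie 0.8 kcal/mol apart; this step is one of the 167 steps counted.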